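`C[Si](C)(C)[C-:1]([CH:3]=[CH2:8])[N+:9]#[C:5]C`

One bond has to be made in this step and none is drawn as breaking: C5-C8 forms in `C[Si](C)(C)[C-:1]([CH:3]=[CH2:8])[N+:9]#[C:5]C>>C[Si](C)(C)[C:1]1=[CH:3][CH2:8][C:5](C)=[N:9]1`.

As drawn, from left to right, this step is a 1,5-electrocyclisation of a C-vinyl nitrile ylide.

The left side of the drawing is an open chain. C1 carries the formal negative charge, and it has three neighbours: the silicon of the trimethylsilyl group, C3 and N9. C3 and C8 make up the vinyl group, with C8 as its methylene end. N9 carries the formal positive charge and is joined to C1 on one side and by a triple bond to C5 on the other. C5 bears a methyl group, so the chain runs from C8 through C3, C1 and N9 to C5, and the two ends of that chain are the atoms that meet.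

The product on the right has a five-membered ring and no formal charges. The ring atoms are C1, C3, C8, C5 and N9. In the drawing, C1-C3 rises to a double bond and C3-C8 drops to a single bond. C5-N9 is drawn triple on the left and double on the right. The trimethylsilyl group stays on C1, and the methyl group stays on C5.

The drawing leaves the energies open, and with them the place of the transition state on the path.

What follows is electronic energy at B3LYP-D3(BJ)/def2-SVP in the gas phase wherever nothing else is named, with each barrier counted from the minimum at the reactant end of the path. The charges are IAO charges and the bond orders are of Wiberg's kind, in the IAO basis.

The bond to look at on the way up is C5-C8. At 24% of the stretch of the path in which the bonds change the electronic energy at B3LYP-D3(BJ)/def2-SVP in the gas phase is 13.6 kcal/mol above the minimum at the reactant end of the path, with C5-C8 at 2.51 Å (bond order 0.25).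

Where does the transition state lie? The transition state lies at 33% of the stretch of the path in which the bonds change.

How far has the bond change come at that transition state? Judged by how far the bond change has come at the transition state, 26% (under 40% early, over 60% late), the transition state is early; the per cent of the stretch says where it lies on the way, which is another measure.

How high does the transition state stand? The calculation finds a barrier in electronic energy above the minimum at the reactant end of the path at B3LYP-D3(BJ)/def2-SVP in the gas phase that comes to 14.2 kcal/mol. Beside it stands a barrier in electronic energy above the minimum at the reactant end of the path at ωB97M-V/def2-TZVP//B3LYP-D3(BJ)/def2-SVP in the gas phase that comes to 11.1 kcal/mol.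

The path runs in one stage.

Where along the stretch is the new bond C5-C8 half made? C5-C8 is half changed at 51% of the stretch of the path in which the bonds change.

On the product side of the transition state, the atoms to look at are again C5 and C8. At 74% of the stretch of the path in which the bonds change the electronic energy at B3LYP-D3(BJ)/def2-SVP in the gas phase is 5.5 kcal/mol below the minimum at the reactant end of the path, with C5-C8 at 1.94 Å (bond order 0.80).

The point at 74% of that stretch is not the path's end: its energy stands 34.0 kcal/mol above the minimum at the product end of the path. The step as a whole has a -39.5 kcal/mol reaction energy in electronic energy between the minima at the two ends of the path at B3LYP-D3(BJ)/def2-SVP in the gas phase. On the same geometries the more reliable ωB97M-V/def2-TZVP gives this step a reaction energy of -49.2 kcal/mol.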